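`C[C:4](C)=[CH2:3].[H]/[N:1]=[NH+:9]\[NH-:8]`

Student: If a paper quotes one barrier for this cycloaddition, how far does that number move when the level of theory is changed?

Tutor: Begin with the ring of five atoms in which the bonds change at the saddle point: C3, C4, N8, N9 and N1. The alkene `C[C:4](C)=[CH2:3]` brings C3 and C4. C4 carries the two methyl groups and C3 is the methylene end. The other molecule, `[H]/[N:1]=[NH+:9]\[NH-:8]`, brings a chain of three nitrogen atoms, with N9 in the middle bearing the formal positive charge and N8 at one end bearing the formal negative charge. Two new bonds close the ring. C4-N8 forms at the carbon with the methyl groups, and C3-N1 forms at the methylene end. In the drawn structures C4-C3 drops to a single bond, and so does N9-N1. What comes out is `C[C:4]1(C)[NH:8][NH:9][NH:1][CH2:3]1`, a saturated ring in which each nitrogen holds one hydrogen.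

Now to your question. The saddle point and the minima on both sides of it were optimised at one level, and each of the other levels is a single point on those structures. Before any energy, the convention: energies are given in electronic energy at B3LYP-D3(BJ)/def2-SVP in the gas phase, unless something else is named, and a barrier is counted from the separated molecules.

How high is the barrier at the level that gave the structures? The calculation gives a barrier in electronic energy above the separated molecules at B3LYP-D3(BJ)/def2-SVP in the gas phase that comes to 13.2 kcal/mol.

What remains when the dispersion term is left out? The calculation then gives a barrier in electronic energy above the separated molecules at B3LYP/def2-SVP//B3LYP-D3(BJ)/def2-SVP in the gas phase that comes to 19.9 kcal/mol. Put as a shift, at B3LYP-D3(BJ)/def2-SVP, in electronic energy, the D3(BJ) dispersion term lowers the barrier, counted from the separated molecules, by 6.7 kcal/mol.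

Next come the two levels with the other basis set. What do they give for the same climb? One of them gives a barrier in electronic energy above the separated molecules at M06-2X/def2-TZVP//B3LYP-D3(BJ)/def2-SVP in the gas phase that comes to 18.3 kcal/mol. As the calculation has it, set against B3LYP-D3(BJ)/def2-SVP, M06-2X/def2-TZVP//B3LYP-D3(BJ)/def2-SVP raises the barrier, counted from the separated molecules, by 5.1 kcal/mol, both in electronic energy in the gas phase.

The remaining level gives a barrier in electronic energy above the separated molecules at ωB97M-V/def2-TZVP//B3LYP-D3(BJ)/def2-SVP in the gas phase that comes to 18.3 kcal/mol. For this one, set against B3LYP-D3(BJ)/def2-SVP, ωB97M-V/def2-TZVP//B3LYP-D3(BJ)/def2-SVP raises the barrier, counted from the separated molecules, by 5.0 kcal/mol, both in electronic energy in the gas phase.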